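Let us start at the reactant end of the path, with every bond still as drawn. You have `CC[C:1]1([C:7]#[CH:8])C[CH2:9]1`: a three-membered ring in which C1 carries an ethyl group and an ethynyl group. The ethynyl group is C7 joined to C8 by a triple bond, and C8 bears H8. C9 is a methylene carbon of the small ring, bonded directly to C1.

Now look at the product, `CC[C:1]1=[C:7]=[CH:8][CH2:9]C1`. What has to happen to get there? C9 lets go of C1 and attaches itself to C8, the outer carbon of the ethynyl group. So C1-C9 breaks and C9-C8 forms. In the drawing C1-C7 rises to a double bond, and C7-C8 drops to a double bond, so C1, C7 and C8 end as two double bonds sharing C7, now inside a five-membered ring. The whole change reads `CC[C:1]1([C:7]#[CH:8])C[CH2:9]1>>CC[C:1]1=[C:7]=[CH:8][CH2:9]C1`.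

Which atoms take part at the saddle point? C1, C7, C8 and C9, and these reacting atoms form a ring of four atoms there.

That leaves you with questions the drawing cannot answer. Does the migration of C9 pass through a resting place? Where on the path does the transition state lie? How far has each of the two bonds at C9 come at that point? And how high is the climb?

Two conventions before we walk. On bonding, the charges are IAO charges and the bond orders are of Wiberg's kind, in the IAO basis. On energy, energies are given in electronic energy at B3LYP-D3(BJ)/def2-SVP in the gas phase, unless something else is named, and a barrier is counted from the minimum at the reactant end of the path.

Is there a resting place? In the calculation the path runs in one stage.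

Go to the top now and keep your eye on C9, which sits between the carbon it leaves and the carbon it seeks. The computed path shows that 53% into the stretch of the path in which the bonds change, the electronic energy at B3LYP-D3(BJ)/def2-SVP in the gas phase stands at 75.9 kcal/mol above the minimum at the reactant end of the path; C9-C8 is 2.07 Å long (bond order 0.36), C1-C9 is 1.88 Å long (0.41). That is the saddle point itself: the transition state lies at 53% of the stretch of the path in which the bonds change. How does that place rank? By the calculation's own measure, judged by how far the bond changes have come, the transition state is central. And which of the two bonds at C9 has come further there? The bond orders say that at the transition state, C1-C9 is further along than C9-C8.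

How high is the climb, then? The path's own figure is a 75.9 kcal/mol barrier in electronic energy above the minimum at the reactant end of the path at B3LYP-D3(BJ)/def2-SVP in the gas phase. Single-point energies on the same geometries give a 74.0 kcal/mol barrier in electronic energy above the minimum at the reactant end of the path at ωB97M-V/def2-TZVP//B3LYP-D3(BJ)/def2-SVP in the gas phase.

Now walk on toward the product end and ask what remains of the old link from C9 to C1, and what the new link to C8 looks like. Close to the end of the stretch the calculation has this: 98% into the stretch of the path in which the bonds change, the electronic energy at B3LYP-D3(BJ)/def2-SVP in the gas phase stands at 50.4 kcal/mol above the minimum at the reactant end of the path; C9-C8 is 1.60 Å long (bond order 0.96), C1-C9 is 2.10 Å long (0.06).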